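Note to self: start at the reactant end, every bond still as drawn on the left of this step: `[CH2:2]=[S+:1][O-:4].C/[CH:5]=[CH:8]\C=O>>C[C@H:5]1[O:4][S:1][CH2:2][C@H:8]1C=O`.

The step drawn here, read from left to right, is a 1,3-dipolar cycloaddition of a sulfine (a thiocarbonyl oxide) to an alkene.

Left side, sulfine. C2 is a methylene end with a double bond to S1. S1 carries the formal plus charge and has a single bond to O4, which carries the formal minus charge. So the dipole is the three-atom chain C2, S1, O4, with S1 as its middle atom.

Left side, alkene. C5 and C8 share the double bond. C5 bears a methyl group and one hydrogen, C8 bears a formyl group and one hydrogen, and the methyl and formyl groups are cis across that double bond as drawn.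

Right side. The product has a ring of five atoms, running O4, S1, C2, C8, C5, with the formyl group still on C8 and the methyl group still on C5. S1 now sits between O4 and C2, and the formal charges on S1 and O4 are gone. C5 and C8 are both stereocentres as drawn.

Bookkeeping for the drawn change: C2-C8 forms, joining the methylene end to the formyl-bearing carbon. O4-C5 forms, joining the oxygen to the methyl-bearing carbon. C8-C5 drops to a single bond, and C2-S1 drops to a single bond. The path studied here is the exo one, with formyl as the reference group, and s-cis.

Now the path. What follows is electronic energy at B3LYP-D3(BJ)/def2-SVP in the gas phase wherever nothing else is named, with each barrier counted from the complex of the two partners. Also, the bond orders are of Wiberg's kind, in the IAO basis.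

Keep an eye on the atom pairs C2 with C8 and O4 with C5: 25% into the stretch of the path in which the bonds change, the electronic energy at B3LYP-D3(BJ)/def2-SVP in the gas phase stands at 11.1 kcal/mol above the complex of the two partners; C2-C8 is 2.58 Å long (bond order 0.13), O4-C5 is 2.24 Å long (0.17).

Where does the transition state lie? The transition state comes at 45% of the stretch of the path in which the bonds change. Judged by how far the bond changes have come, the transition state is early.

How high is it? In the calculation the climb comes out as a barrier in electronic energy above the complex of the two partners at B3LYP-D3(BJ)/def2-SVP in the gas phase that comes to 14.8 kcal/mol. Beside it stands a barrier in electronic energy above the complex of the two partners at ωB97M-V/def2-TZVP//B3LYP-D3(BJ)/def2-SVP in the gas phase that comes to 22.1 kcal/mol.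

The path runs in one stage.

Now C2, C8, O4 and C5 once again: 75% into the stretch of the path in which the bonds change, the electronic energy at B3LYP-D3(BJ)/def2-SVP in the gas phase stands at 1.8 kcal/mol below the complex of the two partners; C2-C8 is 1.94 Å long (bond order 0.75), O4-C5 is 1.70 Å long (0.76).

At 75% of that stretch the path is not yet at its end: the energy there lies 32.0 kcal/mol above the minimum at the product end of the path. The calculation gives a -33.8 kcal/mol reaction energy in electronic energy between the minima at the two ends of the path at B3LYP-D3(BJ)/def2-SVP in the gas phase. Oxidised sulfur needs a larger basis than def2-SVP. B3LYP-D3(BJ)/def2-SVP puts this step's reaction energy too low: on the same geometries ωB97M-V/def2-TZVP gives -29.6 kcal/mol.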